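Let us start with what is on the board. The hydrogen member is `[CH:1]#[N+:6][CH2-:7].C[C:2]#[C:5]c1cccnc1>>C[C:2]1=[C:5](c2cccnc2)[CH2:7][N:6]=[CH:1]1`, and the methyl member is `C[C:1]#[N+:6][CH2-:7].C[C:2]#[C:5]c1cccnc1>>C[C:1]1=[N:6][CH2:7][C:5](c2cccnc2)=[C:2]1C`. Look at the three-atom partner in each. C1 sits on N6, N6 sits on C7, and C7 is a methylene end. The alkyne partner is the same both times: C2 bears a methyl group and C5 bears the pyridine ring. Two bonds form, C1-C2 and C7-C5, and a ring closes through N6.

The one change is the group on C1: a hydrogen atom in one member, a methyl group in the other. C1 gains a bond in this step, and the group stands directly on that reacting atom. Nothing else on the board differs. What does this one swap do to the barrier? And what does it do at the two new bonds and at the atoms around them?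

We need energies now. Unless something else is named, an energy here is an electronic energy at ωB97M-V/def2-TZVP on geometries from B3LYP-D3(BJ)/def2-SVP in the gas phase, and a barrier is counted from the separated molecules. For the barrier itself, from the hydrogen member to the methyl member the barrier in electronic energy above the separated molecules at ωB97M-V/def2-TZVP//B3LYP-D3(BJ)/def2-SVP in the gas phase goes down by 1.1 kcal/mol, from 10.5 kcal/mol to 9.4 kcal/mol.

Let us go to the two transition states, and fix our terms as we do: by bond order is meant the Wiberg bond order in the IAO basis, by charge the IAO charge, at B3LYP-D3(BJ)/def2-SVP. Where on the path do we stand? In the calculation, the transition state is early in both members.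

We begin with C1-C2, the new bond at the changed atom, and then take C7-C5. How do these two compare within the hydrogen member? Here, C1-C2 and C7-C5 are about equally far along at the transition state of the hydrogen member. Setting the two members side by side, the two members are about the same in the share of its change in bond order that C1-C2 has made, the share of its change in bond order that C7-C5 has made, the charge on C2 and the charge on C5, all at the transition state.

Now the changed atom itself. On C1, the charge on C1 at the transition state of the hydrogen member, -0.11 e, is more negative than that at the transition state of the methyl member, 0.06 e. At the other end of the three-atom partner, the hydrogen member has -0.21 e on C7 at the transition state of the hydrogen member, and the methyl member has -0.23 e on C7 at the transition state of the methyl member.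

Where does each step end? The reaction energy in electronic energy between the separate, relaxed molecules of the two sides at ωB97M-V/def2-TZVP//B3LYP-D3(BJ)/def2-SVP in the gas phase for the methyl member, -95.1 kcal/mol, is lower than that for the hydrogen member, -93.0 kcal/mol.

One comparison of barriers remains for us to write up: the barrier in electronic energy above the separated molecules at B3LYP-D3(BJ)/def2-SVP in the gas phase for the hydrogen member, 7.7 kcal/mol, is higher than that for the methyl member, 6.1 kcal/mol.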